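In `[H]/N=[CH:1]\[N:7](C)O[C:5](C)=[O:2]` the carbon C1 carries one hydrogen, is double-bonded to an imine nitrogen that bears its own hydrogen, and is singly bonded to N7. N7 holds a methyl group and an oxygen. That oxygen leads on to C5, the carbonyl carbon of an acetyl group, which carries a methyl group and the carbonyl oxygen O2.

What has to happen to reach `[H]/N=[CH:1]\[O:2][C@@:5]1(C)O[N:7]1C`? The bond N7-C1 breaks. The bond C1-O2 forms, so the imine carbon passes from nitrogen to the former carbonyl oxygen. The bond N7-C5 forms, and with the oxygen already joining these two atoms a three-membered ring closes in the product. C5-O2 drops to a single bond. C5 ends with four single bonds: to its methyl group, to O2, to the ring oxygen and to N7.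

Which atoms take part at the saddle point? C1, N7, C5 and O2 form a ring of four atoms there.

On which structures do the energies rest? The saddle point and the minima on both sides were optimised at B3LYP-D3(BJ)/def2-SVP in the gas phase, and the other levels are single points on those structures. As for the convention, barriers are counted from the minimum at the reactant end of the path; unless something else is named they are given in electronic energy, in the gas phase, at B3LYP-D3(BJ)/def2-SVP.

How much does the barrier move when the dispersion term is taken out, and how much when the level is changed altogether?

For the dispersion term the calculation gives a direct statement: at B3LYP-D3(BJ)/def2-SVP, in electronic energy, the D3(BJ) dispersion term moves the barrier, counted from the minimum at the reactant end of the path, by 0.2 kcal/mol, which counts as about the same.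

For the change of level the calculation gives the following: set against B3LYP-D3(BJ)/def2-SVP, M06-2X/def2-TZVP//B3LYP-D3(BJ)/def2-SVP lowers the barrier, counted from the minimum at the reactant end of the path, by 1.3 kcal/mol, both in electronic energy in the gas phase.

How high, then, is the barrier itself at each of the three levels? In the calculation, with the saddle point and the minima on both sides kept as optimised at B3LYP-D3(BJ)/def2-SVP, the barrier in electronic energy above the minimum at the reactant end of the path in the gas phase comes to 67.1 kcal/mol at B3LYP-D3(BJ)/def2-SVP, 67.4 kcal/mol at B3LYP/def2-SVP and 65.8 kcal/mol at M06-2X/def2-TZVP.

Where does the product lie relative to the reactant? At the geometry's own level the calculation gives a reaction energy of 25.5 kcal/mol in electronic energy between the minima at the two ends of the path at B3LYP-D3(BJ)/def2-SVP in the gas phase. With the dispersion term left out it gives a reaction energy of 24.6 kcal/mol in electronic energy between the minima at the two ends of the path at B3LYP/def2-SVP//B3LYP-D3(BJ)/def2-SVP in the gas phase. The third level gives a reaction energy of 19.7 kcal/mol in electronic energy between the minima at the two ends of the path at M06-2X/def2-TZVP//B3LYP-D3(BJ)/def2-SVP in the gas phase.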